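The nitro member is drawn as `C[C@@:9]12[C@@H]([N+](=O)[O-])C[C@@H:6]([CH:1]=[N:7]1)[N:8]=[N:2]2>>C[C:9]1=[N:7][CH:1]=[CH:6]C[C@@H]1[N+](=O)[O-].[N:8]#[N:2]`, and the hydrogen member as `C[C@@:9]12CC[C@@H:6]([CH:1]=[N:7]1)[N:8]=[N:2]2>>C[C:9]1=[N:7][CH:1]=[CH:6]CC1.[N:8]#[N:2]`. The two reactions shown share their class: either one, taken from left to right as drawn, is a retro-Diels-Alder loss of dinitrogen from the bridged adduct of an azine and an alkene or allene.

The nitro member and the hydrogen member share one reacting core. On the left-hand side of each stands a single bicyclic molecule whose bridgeheads, C9 with its methyl group and C6, are joined by three bridges of two atoms each: the nitrogen atoms N2 and N8, the pair C1 and N7, and a pair of ring carbons without labels. On the right-hand side of each stand two molecules: dinitrogen, made of N2 and N8, and a six-membered ring that holds C9, N7, C1, C6 and those two ring carbons. The bonds C9-N2 and N8-C6 are gone on the right-hand side. There, C9-N7 rises to a double bond, C6-C1 rises to a double bond, C1-N7 drops to a single bond, and N2-N8 rises to a triple bond.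

The changed group stands on the ring carbon bonded to C9: the nitro member carries a nitro group there, the hydrogen member a hydrogen atom. On both sides of each reaction, this position is next to C9, and one methylene carbon separates it from C6.

Reaction energies are ranked with their signs, the more negative being the lower, and not ranked at 1.0 kcal/mol or less apart; the reaction energies compared come from the single level B3LYP-D3(BJ)/def2-SVP, for the gas phase; either member's reaction energy is a difference between the separate, relaxed molecules of the two sides: right-hand side less left-hand side; the structures of reactants and products were optimised once, at B3LYP-D3(BJ)/def2-SVP, and their harmonic frequencies come from that level too; each free energy is that of ideal gases at 1 atm and 298.15 K; one molecule ends as two in both reactions: translation and rotation are gained at the cost of vibration, a gain of entropy that the free energy counts and the electronic energy does not. The nitro member's reaction energy in electronic energy amounts to -33.0 kcal/mol, the hydrogen member's to -31.6 kcal/mol; the difference comes to 1.4 kcal/mol, and the lower value belongs to the nitro member. Taken in free energy, the reaction energy is -48.7 kcal/mol in the nitro member's case and -46.9 kcal/mol in the hydrogen member's: a difference of 1.8 kcal/mol, and the nitro member lies lower. Run the hydrogen member's reaction forwards and the nitro member's backwards, on paper: the energy of that exchange is the hydrogen member's reaction energy less the nitro member's. On going from electronic energy to free energy the reaction energy of the nitro member shifts by -15.7 kcal/mol, the one of the hydrogen member by -15.3 kcal/mol: the difference goes from +1.4 kcal/mol to +1.8 kcal/mol, a change of 0.4 kcal/mol. In this class, where 416 pairs of 385 reactions are counted, a pair's difference changes by a median of 0.2 kcal/mol, against 15.3 kcal/mol for a reaction energy alone, both as sizes; in eight pairs out of ten the change is 0.4 kcal/mol or less; a lower member can be named in electronic energy in 191 pairs: in free energy the same member is lower in 174, the other in none, and the call is too close in 17; this pair was itself counted for the class. In the case of one more pair from this class, take the difference as it stands in electronic energy and use that value in free energy: eight pairs out of ten stay within 0.4 kcal/mol; the lower member stays the lower in 174 of 191 pairs that can be ranked; single reaction energies are shifted at least twice as much, 15.3 kcal/mol against 0.2 kcal/mol in the median; the 0.4 kcal/mol reflects how the differences scatter, not how accurate the harmonic treatment is. In this pair the difference changes by 0.4 kcal/mol, within the rule's 0.4 kcal/mol; in electronic energy as in free energy, the lower reaction energy belongs to the nitro member.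

How often such an estimate holds was counted on some computed cases of the class; for further cases it may hold less often.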